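`O=C(c1ccoc1)[N:2]=[S@:5](c1ccccc1)[CH2:3][CH3:1]`

Look at sulfur S5 in the reactant. It carries a phenyl ring, an ethyl group bound through C3, and a double bond to N2. N2 in turn bears an acyl group, and the carbonyl carbon of that group sits on a furan ring. C1 is the methyl end of the ethyl group, next to C3, and H1 is one of its hydrogens. Here is the reaction as drawn: `O=C(c1ccoc1)[N:2]=[S@:5](c1ccccc1)[CH2:3][CH3:1]>>[CH2:1]=[CH2:3].O=C(c1ccoc1)[NH:2][S:5]c1ccccc1`.

As drawn, from left to right, this step is a syn elimination of a sulfilimine over five centres, the nitrogen taking the beta hydrogen, giving an alkene and a sulfenamide.

Now read the changes off the two sides, as you would at the board. H1-N2 forms. H1-C1 breaks. C3-S5 breaks. C1-C3 rises to a double bond. N2-S5 drops to a single bond.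

How high should this climb be? The forecaster reasoned that N2 would be a fairly strong base, even with its acyl group. It expected that group to make N2 a poorer base and to help the sulfenamide side. The forecaster judged that C3-S5 would be a weak bond. It expected no help at C1 for the proton transfer.

And what about the end of the step? The forecaster reasoned that a strong carbon-hydrogen bond would give way to a weaker pi bond. It expected the new bond to nitrogen and the relief at sulfur to pay that back only in part. It concluded that the step would be uphill in electronic energy.

Now turn to the calculation. Unless something else is named, an energy here is an electronic energy at ωB97M-V/def2-TZVP on geometries from B3LYP-D3(BJ)/def2-SVP in the gas phase and a barrier is counted from the reactant at its lowest located minimum. The saddle point stands at a 34.3 kcal/mol barrier at ωB97M-V/def2-TZVP//B3LYP-D3(BJ)/def2-SVP in the gas phase, in electronic energy, above the reactant at its lowest located minimum. The blind forecast of 28.0 kcal/mol for the barrier in electronic energy above the reactant at its lowest located minimum at ωB97M-V/def2-TZVP//B3LYP-D3(BJ)/def2-SVP in the gas phase turned out 6.3 kcal/mol too low.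

Is that the only number you can call the barrier? Take the next kind of energy, and you meet a 30.5 kcal/mol barrier at ωB97M-V/def2-TZVP//B3LYP-D3(BJ)/def2-SVP in the gas phase, in electronic energy with zero-point energy, above the reactant at its lowest located minimum. Next comes a 30.3 kcal/mol barrier at ωB97M-V/def2-TZVP//B3LYP-D3(BJ)/def2-SVP in the gas phase, in enthalpy, above the reactant at its lowest located minimum. The free energy of activation is the gap in free energy between the saddle point and the starting minimum, the quantity that governs the rate of a step. The calculation places it at a 30.3 kcal/mol barrier at ωB97M-V/def2-TZVP//B3LYP-D3(BJ)/def2-SVP in the gas phase, in free energy (harmonic, 1 atm), above the reactant at its lowest located minimum. What about the low modes? Here you read a 30.6 kcal/mol barrier at ωB97M-V/def2-TZVP//B3LYP-D3(BJ)/def2-SVP in the gas phase, in free energy (low modes after Grimme, 1 atm), above the reactant at its lowest located minimum. And the standard state? Change it and you have a 30.3 kcal/mol barrier at ωB97M-V/def2-TZVP//B3LYP-D3(BJ)/def2-SVP in the gas phase, in free energy (harmonic, 1 M), above the reactant at its lowest located minimum. Its partner is a 30.6 kcal/mol barrier at ωB97M-V/def2-TZVP//B3LYP-D3(BJ)/def2-SVP in the gas phase, in free energy (low modes after Grimme, 1 M), above the reactant at its lowest located minimum.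

From where do you count? The path has a starting point of its own, and there you find a 34.3 kcal/mol barrier at ωB97M-V/def2-TZVP//B3LYP-D3(BJ)/def2-SVP in the gas phase, in electronic energy, above the minimum at the reactant end of the path.

Where does the step lead? The path gives a -0.7 kcal/mol reaction energy at ωB97M-V/def2-TZVP//B3LYP-D3(BJ)/def2-SVP in the gas phase, in electronic energy, between the minima at the two ends of the path. The calculation also has a -6.2 kcal/mol reaction energy at B3LYP-D3(BJ)/def2-SVP in the gas phase, in electronic energy, between the minima at the two ends of the path. The step closes with a 4.8 kcal/mol reaction energy at ωB97M-V/def2-TZVP//B3LYP-D3(BJ)/def2-SVP in the gas phase, in electronic energy, between the separate, relaxed molecules of the two sides. The blind forecast of 8.0 kcal/mol for the reaction energy in electronic energy between the separate, relaxed molecules of the two sides at ωB97M-V/def2-TZVP//B3LYP-D3(BJ)/def2-SVP in the gas phase turned out 3.2 kcal/mol too high.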